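Question: what does this step do to its two molecules, bond by bond, and how does it stand among the steps of its class?

The reaction as drawn, `O=c1o[cH:7][cH:5][cH:3][c:4]1F.FC(F)[C:2]#[CH:1]>>O=C1O[C@H:7]2[CH:5]=[CH:3][C@:4]1(F)[CH:1]=[C:2]2C(F)F`, has fluorine on C4, next to the carbonyl carbon, and hydrogen on C7, next to the ring oxygen; in the alkyne, C1 carries hydrogen and C2 the difluoromethyl group. The step drawn here, read from left to right, is a Diels-Alder reaction of a 2-pyrone with an alkyne. On the left stand two molecules: a six-membered ring of five carbons and one oxygen, with a carbonyl group beside the ring oxygen, and a three-carbon alkyne. On the right stands one molecule, a bridged bicycle: two bridgehead carbons are joined by three bridges of two atoms each, one bridge being the carbonyl carbon with the ring oxygen and the others each a carbon-carbon double bond. Two bonds are new, C4-C1 and C7-C2, and no link between two atoms is gone. C1-C2, drawn triple in the alkyne, is drawn double in the product. In the ring, C4-C3 drops to a single bond, as does C5-C7, and C3-C5 rises to a double bond. C4 now has four neighbours: fluorine, the carbonyl carbon, C3 and C1. C7 has hydrogen, the ring oxygen, C5 and C2.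

One set of geometries, optimised at B3LYP-D3(BJ)/def2-SVP, serves both levels; each reaction energy is taken between the separate, relaxed molecules of the two sides; all energies are electronic energies in the gas phase. This step's reaction energy is -35.2 kcal/mol at B3LYP/def2-SVP and -42.7 kcal/mol at B3LYP-D3(BJ)/def2-SVP, a shift of -7.5 kcal/mol. Among the 389 steps counted for this class, shifts run from -10.6 kcal/mol to -7.8 kcal/mol in eight cases of ten, with a median of -9.0 kcal/mol; this step, one of those counted, lies over that span. With a further step of this class in hand, the estimate of the reaction energy at B3LYP-D3(BJ)/def2-SVP is the value at B3LYP/def2-SVP less 9.0 kcal/mol, usually to within 1.6 kcal/mol, as far as that span reaches from the median; such a margin covers the move from one level to the other and says nothing of the error left at the second. This step by the rule: -35.2 kcal/mol less 9.0 kcal/mol comes to -44.2 kcal/mol; the calculation at B3LYP-D3(BJ)/def2-SVP has -42.7 kcal/mol, a gap of 1.5 kcal/mol, inside the margin; a step beyond the span's end nearer the median can still lie inside the margin, which is the span's longer side.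

How often such an estimate holds was counted on some computed cases of the class; for further cases it may hold less often.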